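`CC(C)/[CH:3]=[S+:9]/[O-:1].CC/[CH:6]=[CH:8]\C>>CC[C@H:6]1[O:1][S:9][C@@H:3](C(C)C)[C@H:8]1C`

`CC(C)/[CH:3]=[S+:9]/[O-:1].C/[CH:8]=[CH:6]\C(F)(F)F>>CC(C)[C@H:3]1[S:9][O:1][C@@H:6](C(F)(F)F)[C@H:8]1C`

The pair shown is made of two reactions of a single class: from left to right as drawn, a 1,3-dipolar cycloaddition of a sulfine (a thiocarbonyl oxide) to an alkene each time.

The single change between the two drawings is one group on C6: the ethyl member carries an ethyl group there, the trifluoromethyl member a trifluoromethyl group. The left-hand side of each reaction holds two separate molecules. One is the sulfine, identical in both members, with an isopropyl group on C3, a double bond between C3 and S9, and O1 on S9; S9 has a formal plus charge and O1 a formal minus charge. The other is the alkene, with a double bond between C6 and C8 and a methyl group on C8. The right-hand side of each reaction holds one neutral molecule, a five-membered ring that runs C3, S9, O1, C6, C8 and back to C3. Two bonds form in both members: C3-C8 joins the sulfine carbon to the alkene carbon bearing the methyl group, and O1-C6 joins the sulfine oxygen to the other alkene carbon. C3-S9 drops to a single bond, and C8-C6 drops to a single bond. The formal charges on S9 and O1 are gone. The changed group sits directly on C6, an atom whose bonds change: on the left-hand side C6 is an alkene carbon, and on the right-hand side it is the ring carbon bonded to O1.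

Only the level changes; the reaction energies stay electronic and in the gas phase; at neither level is a structure relaxed again: reactants and products stand as optimised at B3LYP-D3(BJ)/def2-SVP; for both members the reaction energy is taken between the separate, relaxed molecules of the two sides, right-hand side less left-hand side; which member has the lower, that is the more negative, reaction energy is said only for differences above 1.0 kcal/mol. At B3LYP-D3(BJ)/def2-SVP the ethyl member shows a reaction energy of -45.3 kcal/mol, the trifluoromethyl member one of -42.9 kcal/mol; the difference comes to 2.4 kcal/mol, and the lower value belongs to the ethyl member. The ethyl member has a reaction energy of -26.9 kcal/mol at B3LYP-D3(BJ)/def2-TZVP, the trifluoromethyl member one of -23.6 kcal/mol; the ethyl member's reaction energy is the lower of the two, by 3.3 kcal/mol. On paper, the trifluoromethyl member's reaction forwards and the ethyl member's backwards add up to an exchange, whose energy is the trifluoromethyl member's reaction energy less the ethyl member's. The shifts from B3LYP-D3(BJ)/def2-SVP to B3LYP-D3(BJ)/def2-TZVP are +18.4 kcal/mol (the ethyl member) and +19.3 kcal/mol (the trifluoromethyl member); the difference was +2.4 kcal/mol and becomes +3.3 kcal/mol: a change of 0.9 kcal/mol. Within the class (480 counted pairs from 376 reactions), signs aside, the median is 18.3 kcal/mol for a reaction energy's shift and 0.6 kcal/mol for a difference's change, and 1.5 kcal/mol bounds the change in eight pairs out of ten; a lower member is named at B3LYP-D3(BJ)/def2-SVP in 374 pairs; at B3LYP-D3(BJ)/def2-TZVP that member stays lower in 329, gives way in 2, and the call is too close in 43; that count includes this pair. If the pair is a new one of this class, the difference at B3LYP-D3(BJ)/def2-SVP serves as the estimate at B3LYP-D3(BJ)/def2-TZVP, to within 1.5 kcal/mol eight times out of ten; the ranking is kept in 329 of 374 ranked pairs; one reaction energy alone shifts by 18.3 kcal/mol in the median, at least double the 0.6 kcal/mol of a difference; whether either level is right in itself, these counts do not say. Held against that rule, this pair's difference changes by 0.9 kcal/mol, within the rule's 1.5 kcal/mol; the ethyl member stays the lower member, at B3LYP-D3(BJ)/def2-SVP and at B3LYP-D3(BJ)/def2-TZVP.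

How often such an estimate holds was counted on some computed cases of the class; for further cases it may hold less often.

The reaction energies are better taken from ωB97M-V/def2-TZVP, which on the same geometries gives -37.4 kcal/mol for the ethyl member and -34.2 kcal/mol for the trifluoromethyl member.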